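Start by reading the groups off the reaction as drawn: `C/[N+:1]([CH2-:7])=[CH:6]\[C:2](C)=O.FC[C:9]#[CH:4]>>C[N:1]1[CH2:7][C:9](CF)=[CH:4][C@H:6]1[C:2](C)=O`. Take the partner on the left first. You see N1 carrying a methyl group, joined to C7 and doubly bonded to C6. N1 has the formal positive charge. C7 is a methylene end with the formal negative charge, so it holds hydrogens and nothing else. C6 has one hydrogen and an acetyl group, whose carbonyl carbon is C2. So you have a chain of three atoms, C7, N1 and C6, with a carbonyl group next to one end of it.

Now the partner on the right, a small alkyne. C4 is its open end and holds one hydrogen. C9 carries the fluoromethyl group, and the triple bond runs between C4 and C9.

The step drawn here, read from left to right, is a 1,3-dipolar cycloaddition of an azomethine ylide to an alkyne.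

Compare the two sides of the drawing. Two bonds form, C6-C4 and C7-C9. The product as drawn has a ring of five atoms. In that ring, C4 and C9 are joined by a double bond, and N1 and C6 by a single bond. The methyl group stays on N1, the acetyl group on C6 and the fluoromethyl group on C9.

To follow this step along its path, you need two conventions. Here the level is B3LYP-D3(BJ)/def2-SVP in the gas phase, energies are told in electronic energy and a barrier is measured from the complex of the two partners, save where something else is named. The charges are IAO charges and the bond orders are of Wiberg's kind, in the IAO basis.

Keep your eye on the pairs C6 and C4, and C7 and C9. How far apart do they stand near the start of the stretch? The point at 2% of the stretch of the path in which the bonds change has an electronic energy at B3LYP-D3(BJ)/def2-SVP in the gas phase of 4.4 kcal/mol above the complex of the two partners, with 2.78 Å for C6-C4 (bond order 0.06), 2.88 Å for C7-C9 (0.05).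

How high is the barrier? The climb comes out as an 8.0 kcal/mol barrier at B3LYP-D3(BJ)/def2-SVP in the gas phase, in electronic energy, above the complex of the two partners. Beside it stands an 8.8 kcal/mol barrier at ωB97M-V/def2-TZVP//B3LYP-D3(BJ)/def2-SVP in the gas phase, in electronic energy, above the complex of the two partners.

Where does the transition state lie? 38% of the stretch of the path in which the bonds change lies before the transition state.

How far have the two forming bonds come there? The two forming bonds have made 24% of their change in bond order at the transition state, on average: by that measure (under 40% early, over 60% late) it is early; where it lies on the way, in per cent of the stretch, is another measure.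

The path has a single stage.

The transition state has the s-cis shape, with the oxygen of the carbonyl group on C6 on the same side of its bond to C6 as the double bond between C6 and N1.

Now look again at C6-C4 and C7-C9: the point at 100% of the stretch of the path in which the bonds change has an electronic energy at B3LYP-D3(BJ)/def2-SVP in the gas phase of 42.0 kcal/mol below the complex of the two partners, with 1.64 Å for C6-C4 (bond order 0.93), 1.56 Å for C7-C9 (0.95).

Note that at 100% of that stretch the path is not yet at its end: the energy there lies 14.6 kcal/mol above the minimum at the product end of the path. The calculation gives a reaction energy of -56.6 kcal/mol at B3LYP-D3(BJ)/def2-SVP in the gas phase, in electronic energy, between the minima at the two ends of the path.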